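`FC(F)(F)C[C:6](CC(F)(F)F)=[O+:5][O-:1].C[NH:3]C`

Three bonds have to be made or broken in this step, C6-N3, O1-H3 and N3-H3, and you can read each of them from the drawing: `FC(F)(F)C[C:6](CC(F)(F)F)=[O+:5][O-:1].C[NH:3]C>>C[N:3](C)[C:6](CC(F)(F)F)(CC(F)(F)F)[O:5][OH:1]`. The step drawn here, read from left to right, is an addition of an N-H bond across a carbonyl oxide.

What are you looking at on the left? One molecule is the carbonyl oxide, and its reacting part is a chain of three atoms: C6, O5 and O1. C6 is double-bonded to O5, O5 bears a formal positive charge, and O1, the terminal oxygen, bears a formal negative charge. C6 also carries two trifluoroethyl groups. The other molecule is dimethylamine, a neutral secondary amine, and H3 is the one hydrogen on its nitrogen, N3.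

And on the right? You find a single molecule, a hydroperoxide, with no formal charge on any atom. Which bonds are new? C6-N3 forms, and this joins the amine nitrogen to the carbon of the carbonyl oxide. O1-H3 is a new bond as well, and it caps the terminal oxygen. What is gone? N3-H3 breaks, so H3 starts on nitrogen and ends on oxygen. C6-O5 drops to a single bond. Where does that leave C6? It now holds the dimethylamino group through N3 and the hydroperoxy group through O5, beside its two trifluoroethyl groups.

A reaction energy here is the product side's energy less the reactant side's, taken between the separate, relaxed molecules of the two sides; geometries, harmonic frequencies and energies are all computed at B3LYP-D3(BJ)/def2-SVP in the gas phase; throughout this class two molecules become one; free energies are for ideal gases at 298.15 K, each species at 1 atm; the entropy term of a correction is minus that temperature times the change of entropy, so a loss of entropy gives it a plus sign. This step has an electronic reaction energy of -44.7 kcal/mol; in free energy it stands at -27.5 kcal/mol: a correction of +17.2 kcal/mol. The entropy term alone comes to +14.6 kcal/mol: the product is one molecule where two moved and turned freely, and that motion is now vibration; the rest of the correction, +2.6 kcal/mol, is zero-point energy and thermal enthalpy. Over all 30,148 computed steps in which two molecules become one, whatever their class, none larger than 28 non-hydrogen atoms, the middle one of the corrections is +18.1 kcal/mol; four in five stay between +16.0 kcal/mol and +19.8 kcal/mol; for a step whose class is not counted, that gives the rule by the count of molecules: electronic reaction energy plus 18.1 kcal/mol, margin 2.1 kcal/mol. That margin comes from the classes counted, most of them cycloadditions, and does not hold for every class: many steps that join two molecules add only about 15 kcal/mol. +15.8 kcal/mol is the median correction of 41 counted steps of this one class; four in five of them lie from +13.9 kcal/mol to +17.2 kcal/mol; the step told here stands at the upper end of that range. For a further step of the class: add 15.8 kcal/mol to its electronic reaction energy to obtain the one in free energy; margin 1.9 kcal/mol (how far that range reaches from its median: at least four in five of the counted steps stay within that margin); both margins are on the correction between the two kinds of energy, neither on the level's own error. For this step the count of molecules alone leads to -26.6 kcal/mol, the calculation to -27.5 kcal/mol: a gap of 0.9 kcal/mol, inside the count's margin of 2.1 kcal/mol. Worked with the class's median, -44.7 kcal/mol plus 15.8 kcal/mol comes to -28.9 kcal/mol, which lies 1.4 kcal/mol from the computed -27.5 kcal/mol, inside the class's margin of 1.9 kcal/mol; of the two the rule by the count of molecules lands nearer.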